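`N#CC[N:1]=[N+:5]=[N-:4].COC[C:6](C)=[CH2:8]`

Two bonds have to be made: N1-C8 forms and N4-C6 forms. No bond of the drawn structures is given up altogether. The partners are the azide `N#CCN=[N+]=[N-]` and the alkene `C=C(C)COC`, and with the labels in place the step is `N#CC[N:1]=[N+:5]=[N-:4].COC[C:6](C)=[CH2:8]>>COC[C@:6]1(C)[N:4]=[N:5][N:1](CC#N)[CH2:8]1`.

What does each end carry? N1 bears the cyanomethyl group and N4 is the other end of the azide, with N5 between them. C8 is the methylene end of the alkene. C6 holds the methyl group and the methoxymethyl group. In the drawn product C8-C6 and N1-N5 each drop to a single bond, and the product `COC[C@@]1(C)CN(CC#N)N=N1` holds a five-membered ring.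

What shape does the saddle point have? There the reacting atoms N1, N5, N4, C6 and C8 form a ring of five atoms. This geometry, like the minima on both sides, was optimised at B3LYP-D3(BJ)/def2-SVP; each other level is a single point on these structures.

How high is the barrier, and by how much does the number differ when another level evaluates the same structures? One convention comes before any answer: unless something else is named, an energy here is an electronic energy at B3LYP-D3(BJ)/def2-SVP in the gas phase, and a barrier is counted from the separated molecules.

What does the other small basis set do with the functional kept? In the calculation, set against B3LYP-D3(BJ)/def2-SVP, B3LYP-D3(BJ)/6-31G(d)//B3LYP-D3(BJ)/def2-SVP lowers the barrier, counted from the separated molecules, by 1.5 kcal/mol, both in electronic energy in the gas phase.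

And the triple-zeta basis set? Here, set against B3LYP-D3(BJ)/def2-SVP, B3LYP-D3(BJ)/def2-TZVP//B3LYP-D3(BJ)/def2-SVP raises the barrier, counted from the separated molecules, by 3.9 kcal/mol, both in electronic energy in the gas phase.

What of the second functional with that triple-zeta basis set? For this saddle point, set against B3LYP-D3(BJ)/def2-SVP, M06-2X/def2-TZVP//B3LYP-D3(BJ)/def2-SVP raises the barrier, counted from the separated molecules, by 8.6 kcal/mol, both in electronic energy in the gas phase.

The remaining level returns to the basis set of the geometry with a third functional; set against B3LYP-D3(BJ)/def2-SVP, ωB97X-D/def2-SVP//B3LYP-D3(BJ)/def2-SVP raises the barrier, counted from the separated molecules, by 4.3 kcal/mol, both in electronic energy in the gas phase.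

Which barriers stand behind these shifts? Computed level by level, with the saddle point and the minima on both sides kept as optimised at B3LYP-D3(BJ)/def2-SVP, the barrier in electronic energy above the separated molecules in the gas phase comes to 12.5 kcal/mol at B3LYP-D3(BJ)/def2-SVP, 11.0 kcal/mol at B3LYP-D3(BJ)/6-31G(d), 16.4 kcal/mol at B3LYP-D3(BJ)/def2-TZVP, 21.1 kcal/mol at M06-2X/def2-TZVP and 16.8 kcal/mol at ωB97X-D/def2-SVP.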